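At the reactant end of the path I have two molecules to look at. One is the boron compound `CO[B:7]([CH2:1]/[CH:2]=[CH:4]/Cl)OC`: B7 carries two methoxy groups and the methylene carbon C1, C1 is joined to C2, C2 is double-bonded to C4, and C4 carries a chlorine. The other is the aldehyde `[O:6]=[CH:3]CF`, with C3 double-bonded to O6 and a fluoromethyl group on C3. The drawn product is `C=C[C@@H](Cl)[C@@H](CF)OB(OC)OC`.

As drawn, from left to right, this step is an allylboration of an aldehyde.

The two ends of the drawing tell me what has to happen. Two bonds form: C4-C3 joins the chlorine-bearing carbon to the aldehyde carbon, and B7-O6 puts the aldehyde oxygen on boron. One bond breaks: C1-B7, the link from boron to the methylene carbon. The rest is a shift of the double bonds: C2-C1 rises to a double bond, C4-C2 drops to a single bond, and O6-C3 drops to a single bond. In the drawn product, boron carries three oxygens, C3 and C4 are neighbours, C4 still has its chlorine, and C1 and C2 make a carbon-carbon double bond at the end of the chain.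

That leaves three things to ask of the calculation. Where on the path does the transition state lie? How high is it? And do these bonds change together or one after the other?

Some housekeeping for what comes next: barriers are counted from the complex of the two partners; unless something else is named they are given in electronic energy, in the gas phase, at B3LYP-D3(BJ)/def2-SVP. By bond order is meant the Wiberg bond order in the IAO basis, by charge the IAO charge.

Three bonds are the ones to watch: the two new ones, C4-C3 and B7-O6, and the one that has to go, C1-B7. Near the start, the things to look at are how far the aldehyde carbon stands from C4, how far O6 stands from boron, and how long the bond from boron to C1 is. 3% into the stretch of the path in which the bonds change, the electronic energy at B3LYP-D3(BJ)/def2-SVP in the gas phase stands at 4.4 kcal/mol above the complex of the two partners; C4-C3 is 2.77 Å long (bond order 0.03), B7-O6 is 2.19 Å long (0.16), C1-B7 is 1.61 Å long (0.90).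

The top of the climb is the next place to look. The transition state lies at 48% of the stretch of the path in which the bonds change, and judged by how far the bond changes have come, the transition state is early. At the transition state the reacting atoms form a ring of six atoms, in a chair.

How high is that point? The climb comes out as a barrier of 12.1 kcal/mol in electronic energy above the complex of the two partners at B3LYP-D3(BJ)/def2-SVP in the gas phase. Beside it stands a barrier of 16.0 kcal/mol in electronic energy above the complex of the two partners at ωB97M-V/def2-TZVP//B3LYP-D3(BJ)/def2-SVP in the gas phase.

Which of the changing bonds has come furthest at the top? At the transition state, C4-C3 is less advanced than B7-O6, and at the transition state, C1-B7 is less advanced than B7-O6.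

Now the sequence along the whole stretch. Along the path C1-B7 lags behind B7-O6. For the place of each of these two on the path, B7-O6 reaches half of its change at 40% of the stretch of the path in which the bonds change, and C1-B7 reaches half of its change at 61% of that stretch. The new carbon-carbon bond has its own mark: C4-C3 reaches half of its change at 58% of that stretch. How many stages are there? The path has a single stage.

Past the top of the climb, the same three bonds are the ones to look at again, along with the energy: the new carbon-carbon bond, the new boron-oxygen bond and the bond from boron to the methylene carbon. 75% into the stretch of the path in which the bonds change, the electronic energy at B3LYP-D3(BJ)/def2-SVP in the gas phase stands at 2.2 kcal/mol below the complex of the two partners; C4-C3 is 1.81 Å long (bond order 0.78), B7-O6 is 1.43 Å long (0.94), C1-B7 is 2.03 Å long (0.28). At 75% of that stretch the path is not yet at its end: the energy there lies 31.6 kcal/mol above the minimum at the product end of the path. The calculation gives the step a reaction energy in electronic energy between the minima at the two ends of the path at B3LYP-D3(BJ)/def2-SVP in the gas phase that comes to -33.8 kcal/mol.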